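Which bonds change in the step `[H]/N=C\N(C)C[CH2:7][CH:2](O)[OH:8]>>[H]/[O+:8]=[C-:2]\O.[H]/N=C\N(C)C[CH3:7]`, and where does its barrier stand among the steps of its class?

C7-H2 forms, C2-H2 breaks, C2-C7 breaks, and C2-O8 rises to a double bond. Steps of two public data sets, computed anew, with the same pattern of forming, breaking and order-changing bonds between the same elements make up its class.

The reactant is one molecule: an amidine with a geminal diol at the end of a chain. The amidine carbon bears one hydrogen, a double bond to a nitrogen that carries its own hydrogen, and a single bond to a second nitrogen. That second nitrogen bears a methyl group and a three-carbon chain: a methylene, then C7, a methylene too, then C2. C2 bears four substituents: C7, H2, the hydroxyl group of O8 and a second hydroxyl group. The reactant carries no formal charge.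

The hydrogen H2 passes from C2 to C7, the same two atoms whose bond C2-C7 is lost. At the saddle point C2, C7 and H2 make a ring of three atoms, and C2-O8 lies outside that ring.

The step splits one molecule into two. In the amidine product C7 holds three hydrogens, so the chain on the second nitrogen is now an ethyl group. The bonds of the amidine carbon, the methyl group and the methylene beside the nitrogen are the same on both sides of the arrow. The other product is a fragment of one carbon: C2 now bears a formal negative charge and has the second hydroxyl group as its one single-bonded neighbour, while O8 keeps its hydrogen and bears a formal positive charge.

On geometries from B3LYP-D3(BJ)/def2-SVP throughout: electronic energies in the gas phase, with barriers from the minimum at the reactant end of the path. This step's barrier is 78.1 kcal/mol at B3LYP/def2-SVP and 77.2 kcal/mol at B3LYP-D3(BJ)/def2-SVP: it moves by -0.9 kcal/mol. That move has a median of -0.3 kcal/mol in its class (223 steps computed alike) and runs from -0.6 kcal/mol to +0.2 kcal/mol in eight of ten: this step lies under the lower end of that span. Between B3LYP/def2-SVP and B3LYP-D3(BJ)/def2-SVP the class's median move is small, -0.3 kcal/mol: on a next step of this class computed alike it is the allowance that counts: 0.5 kcal/mol around the barrier at B3LYP/def2-SVP with the median added, as in eight of ten or more of these steps. This step's own sum, 77.8 kcal/mol, misses its barrier at B3LYP-D3(BJ)/def2-SVP by 0.6 kcal/mol: more than the allowance; taken as it is, the barrier at B3LYP/def2-SVP misses that at B3LYP-D3(BJ)/def2-SVP by 0.9 kcal/mol; this step is one of the 223 steps counted.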